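Of the bonds in `C[N:1]([CH2:9][CH:6]=[CH2:3])[C:2](C1OCCO1)=[CH2:4]>>C/[N:1]=[C:2](/C1OCCO1)[CH2:4][CH2:3][CH:6]=[CH2:9]`, C4-C3 is the one to be made and N1-C9 the one to be broken. On the left stands an enamine: N1 carries a methyl group, an allyl chain attached through C9, and C2, and C2 is joined by a double bond to the methylene end C4. C2 also carries a five-membered ring with two oxygen atoms, a dioxolane, attached through the ring carbon that lies between those oxygens. The allyl chain runs from C9 through C6 to C3, and C6 and C3 share its double bond. Read in a line, C4, C2, N1, C9, C6 and C3 make an open chain of six atoms with a double bond at each end, and the two ends of that chain, C4 and C3, are the atoms that have to meet. With C4-C3 formed and N1-C9 broken, the remaining bonds of the chain have to shift to keep every atom's valence. On the nitrogen side, C2-N1 rises to a double bond, and C4-C2 drops to a single bond. On the allyl side, C9-C6 rises to a double bond, and C6-C3 drops to a single bond. The right-hand side is an imine: N1 keeps its methyl group and is doubly bonded to C2, and C2 keeps the dioxolane ring and carries C4. From C2 there now runs a chain of four carbons, C4, C3, C6 and C9, so the allyl unit is attached through C3, and C9, once bound to nitrogen, is a methylene end. No hydrogen atom changes its place in the step, and the dioxolane ring stays as drawn. At the saddle point the reacting atoms form a ring of six atoms with the shape of a boat.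

Energies are electronic, at B3LYP-D3(BJ)/def2-SVP; the barrier is counted from the minimum at the reactant end of the path; each number in a solvent rests on single points at the gas-phase geometries and is set against the gas phase; 0.5 kcal/mol or less counts as about the same. For the passage through the boat saddle point the calculation finds a barrier of 41.8 kcal/mol in the gas phase. The conductor-like model lowers the barrier by 0.2 kcal/mol in acetonitrile and lowers it by 0.1 kcal/mol in toluene: both count as about the same as in the gas phase. SMD raises the barrier by 0.2 kcal/mol in acetonitrile and raises it by 0.3 kcal/mol in toluene: both count as about the same as in the gas phase. For each solvent the two continuum models, the conductor-like one and SMD, give barriers within 0.5 kcal/mol of each other. By charge is meant the IAO charge. The labelled atoms are N1, which bears the methyl group, C2, which bears the dioxolane ring, the methylene end C4, and the allyl carbons C9, C6 and C3: at them C4-C3 forms, N1-C9 breaks, C2-N1 rises to a double bond, C9-C6 rises to a double bond, C4-C2 drops to a single bond, and C6-C3 drops to a single bond. At the transition state the labelled atoms bear about as much charge, signs aside, as at the reactant end of the path. Of every 100 steps computed alike whose labelled atoms bear about as much charge, signs aside, at the transition state, acetonitrile in the conductor-like model lowers the barrier in 51, leaves it about the same in 33 and raises it in 16: this step is one of the 33 with about the same barrier; in SMD acetonitrile leaves this step's barrier about the same.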